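`CCC(=O)C[N:2](C)C.CO[CH2:7][Br:3]`

Start with what is drawn on the page. N2 carries two methyl groups and a methylene, and that methylene is joined to a ketone carbonyl. C7 is also a methylene, and it carries Br3 and a methoxy oxygen. The reaction as drawn is `CCC(=O)C[N:2](C)C.CO[CH2:7][Br:3]>>CCC(=O)C[N+:2](C)(C)[CH2:7]OC.[Br-:3]`. Which bonds change? N2-C7 forms and C7-Br3 breaks, and Br3 leaves as bromide. As drawn, from left to right, this step is a Menshutkin reaction (an amine with an alkyl halide).

What would you expect from these structures alone? The lone pair on the methoxy oxygen should flow into the orbital that empties at C7 as C7-Br3 stretches. The forecaster reasoned that C7-Br3 would therefore change before N2-C7, with N2-C7 forming later. The forecaster expected an early transition state because the oxygen and the surrounding medium would favour a saddle with the new bond still undeveloped. It concluded that a single saddle with no hidden intermediate would carry the path in one stage. It thought that the same help from the oxygen would hold the barrier down.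

Now take the path from the reactant end, as you would at the board. Energies are given in electronic energy at B3LYP-D3(BJ)/ma-def2-SVP (with p functions on hydrogen) in a conductor-like polarizable continuum model of acetonitrile, unless something else is named, and a barrier is counted from the complex of the two partners; the geometries were optimised in that medium too. Bond orders are Wiberg bond orders in the IAO basis and charges are IAO charges.

Keep your eye on N2, C7 and Br3: 24% into the stretch of the path in which the bonds change, the electronic energy at B3LYP-D3(BJ)/ma-def2-SVP (with p functions on hydrogen) in a conductor-like polarizable continuum model of acetonitrile stands at 3.0 kcal/mol above the complex of the two partners; N2-C7 is 2.60 Å long (bond order 0.11), C7-Br3 is 2.44 Å long (0.50). Where does the transition state lie? The transition state lies at 28% of the stretch of the path in which the bonds change. The blind forecast that the transition state would be early holds: judged by how far the bond changes have come at the transition state, 29% on average (under 40% early, over 60% late), the transition state is early; the per cent of the stretch says where it lies on the way, which is another measure.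

How high does the climb go? The calculation gives a barrier of 5.5 kcal/mol in electronic energy above the complex of the two partners at ωB97M-V/def2-TZVP//B3LYP-D3(BJ)/ma-def2-SVP (with p functions on hydrogen) in a conductor-like polarizable continuum model of acetonitrile. Beside it stands a barrier of 3.1 kcal/mol in electronic energy above the complex of the two partners at B3LYP-D3(BJ)/ma-def2-SVP (with p functions on hydrogen) in a conductor-like polarizable continuum model of acetonitrile. The blind forecast of 12.0 kcal/mol for the barrier in electronic energy above the complex of the two partners at B3LYP-D3(BJ)/ma-def2-SVP (with p functions on hydrogen) in a conductor-like polarizable continuum model of acetonitrile was 8.9 kcal/mol too high.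

Do the two bonds change together, or one after the other? The blind forecast that C7-Br3 would change before N2-C7 along the path has the numbers leaning in its favour: they put C7-Br3 ahead, though not by enough on every measure for a firm call. The shape of the path comes next: the forecast that the path would run in one stage holds: along the path the bonds change in one stage.

Now look at N2-C7 and C7-Br3 again: 100% into the stretch of the path in which the bonds change, the electronic energy at B3LYP-D3(BJ)/ma-def2-SVP (with p functions on hydrogen) in a conductor-like polarizable continuum model of acetonitrile stands at 15.2 kcal/mol below the complex of the two partners; N2-C7 is 1.64 Å long (bond order 0.79), C7-Br3 is 3.21 Å long (0.02). At 100% of that stretch the path is not yet at its end: the energy there lies 6.5 kcal/mol above the minimum at the product end of the path. The step has a reaction energy of -21.7 kcal/mol in electronic energy between the minima at the two ends of the path at B3LYP-D3(BJ)/ma-def2-SVP (with p functions on hydrogen) in a conductor-like polarizable continuum model of acetonitrile.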